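`[Ni:2]([CH2:4][CH2:1]c1c(cc(/N=c2\sc(=S)n3n2CCCC3)c(F)c1)OC(C)C)([Cl:5])<-[P:6](C1CCCCC1)(C1CCCCC1)C1CCCCC1`

The organic partner is a chain of C4 and C1, bonded to Ni2 through C4, and C1 carries H1 and a benzene ring with a fluorine, an isopropoxy group and a nitrogen leading to a fused sulfur-bearing ring system. Your question was short: how high is the barrier for this step? Here it is as drawn.

`[Ni:2]([CH2:4][CH2:1]c1c(cc(/N=c2\sc(=S)n3n2CCCC3)c(F)c1)OC(C)C)([Cl:5])<-[P:6](C1CCCCC1)(C1CCCCC1)C1CCCCC1>>[NiH:2]<-1([Cl:5])(<-[P:6](C2CCCCC2)(C2CCCCC2)C2CCCCC2)<-[CH2:4]=[CH:1]1c1cc(F)c(/N=c2/n3n(c(=S)s2)CCCC3)cc1OC(C)C`

The drawing shows a beta-hydride elimination at nickel. Arrows mark atoms through which ligands lend electrons to the metal, and arrows from neighbouring carbons stand together for one side-on hold. OrbMol v2 (a neural network potential) supplied both geometries and energies. Now look at what sits on the metal. At the start Ni2 bears tricyclohexylphosphine and chloride. It is not drawn, but at the start H1 and C1 are already held by Ni2, an agostic contact. As drawn, Ni2-H1 forms while C1-H1 breaks; C1 joins Ni2 as part of the bound alkene. The cyclohexyl rings stay on P6 and the benzene ring stays on C1 from start to end. On Ni2, C4 lies opposite P6 at the start and the former H1 opposite Cl5 at the end, and no rearranged form was computed. The complex was taken as a singlet throughout.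

The forecaster was given the structures, the type of step, the method and a remark on the start, and no number. The forecaster reasoned that the start was already well along the path, with H1 leaning on the metal, its bond to C1 stretched and the vacant site filled, and concluded that little reorganisation was needed and the barrier was small. It judged that the compact, electrophilic nickel held the hydrogen strongly, which stabilised the start. The forecaster also judged the chloride a weak influence that favoured a strong nickel-hydride bond, and it reasoned that the phosphine, a strong donor, kept the metal rich enough to back-donate into the forming alkene, though its size crowded the product, the more so with the large aryl group and its ortho isopropoxy substituent on C1. The aryl group also seemed to help, for conjugation made the new carbon-carbon double bond styrene-like and eased loss of H1 from the benzylic C1. Yet a conjugated, hindered alkene held nickel less tightly, and a carbon-hydrogen and a nickel-carbon sigma bond were being traded for a nickel-hydride bond and alkene coordination, which left the product only slightly uphill in its view. Finally it placed the saddle late, with the Ni2-H1 distance already near a true hydride length and slightly longer than its final value.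

Here is what the calculation found. OrbMol v2 was fitted to ωB97M-V/def2-TZVPD; a small network taught at this level on like steps corrected the electronic energies. Your question comes first. Numbers mean gas-phase electronic energy, counted from the starting minimum. The path crosses a barrier of 3.4 kcal/mol. The path was traced from a single initial conformer. The end lies 1.7 kcal/mol above the start. How did the forecast fare on those energies? On the barrier the forecaster named 6.0 kcal/mol, which is 2.6 kcal/mol too high. On the end minus the start the forecaster named 3.0 kcal/mol, which is 1.3 kcal/mol too high.

Where does H1 sit along the way? C1-H1 is 1.23 Å in the first minimum. Ni2-H1 is 1.59 Å in the first minimum, 1.44 Å in the transition structure and 1.44 Å in the second minimum. The guess for Ni2-H1 at the transition state, 1.47 Å, came out 0.03 Å too long. No length is given for C1-H1 in the transition structure, where the method is less certain. What does the chain do around it? Ni2-C1 is 2.11 Å in the first minimum. In the first minimum Ni2-C4 is 1.89 Å, at the transition state 2.03 Å. C4-C1 comes to 1.39 Å at the transition state, against 1.47 Å in the first minimum and 1.36 Å in the second minimum. And the other ligands on the metal? Ni2-P6 stands at 2.19 Å in the transition structure, against 2.26 Å in the first minimum and 2.14 Å in the second minimum. In the first minimum Ni2-Cl5 is 2.18 Å, at the saddle point 2.23 Å, in the second minimum 2.24 Å. At the transition state the angle P6-Ni2-H1 comes to 77°; it is 84° in the first minimum and 69° in the second minimum.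

How far can you lean on these energies? One barrier of the step, forward or back, lies near the method's error. Zero-point energy is missing from the electronic energies, and a hydrogen moves in this step.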